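On the left of `O=[C:3]1[C@@H:1]2C[C@@H](c3ccncc3)[C@@H:2]([CH:7]=[CH:5]2)[O:4]1>>O=[C:3]=[O:4].c1cc([C@@H]2C[CH:1]=[CH:5][CH:7]=[CH:2]2)ccn1` stands a cyclic ester with a pyridine ring on its carbon skeleton, attached through the carbon opposite the ring nitrogen. That pyridine ring sits on a methine next to C2, not on C2 itself. C2 is a methine that also bears the ester oxygen O4 and the alkene carbon C7. C1 is a methine that bears the carbonyl carbon C3, the alkene carbon C5 and a methylene, and this methylene joins C1 to the methine with the pyridine ring. C1 and C2 are linked in three ways: through C3 and O4, through C5 and C7, which share a double bond, and through the methylene and the substituted methine. In the reaction C1-C3 breaks and C2-O4 breaks. C3 and O4 leave with the carbonyl oxygen as carbon dioxide, in which O4-C3 rises to a double bond. In the ring that stays, C5-C7 drops to a single bond, and C1-C5 and C7-C2 each rise to a double bond. The carbocycle left behind has six atoms, and its new feature is a conjugated diene running from C1 to C2. For this reaction's class there is a card (the numbers of one class's reactions, counted together), made from 57 reactions that we computed ourselves; as drawn, each is a retro-Diels-Alder loss of carbon dioxide from the bicyclic adduct of a 2-pyrone and an alkene; without exception they start from the adduct of 2-pyrone, methyl 2-pyrone-3-carboxylate or methyl 2-pyrone-5-carboxylate, and a monosubstituted alkene. The level is ωB97M-V/def2-TZVP//B3LYP-D3(BJ)/def2-SVP in the gas phase, the energies are electronic, and a barrier counts from the minimum at the reactant end of the path. Half of the card's barriers lie under 38.5 kcal/mol, half over it; the middle eight tenths reach from 35.9 kcal/mol to 39.8 kcal/mol. How far the median of the others carries as an estimate, the members show: left out in turn and given it, they are missed by 1.1 kcal/mol on the mean; for 81% of them it lies within two kcal/mol. The card's estimate for this reaction, made without it, comes to 38.4 kcal/mol. Computed, this reaction's barrier comes to 38.8 kcal/mol. That lies inside the span of the card's middle eight tenths. The estimate missed by 0.4 kcal/mol, too low; that is smaller than the card's mean error of 1.1 kcal/mol. At the saddle point, C1-C3 spans 1.79 Å to 1.84 Å over the card's middle eight tenths, is estimated at 1.83 Å and calculated at 1.78 Å; C2-O4 spans 2.12 Å to 2.19 Å over the card's middle eight tenths, is estimated at 2.14 Å and calculated at 2.20 Å.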